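At the reactant end of the path stands `FC(F)(F)[C:7]([CH2:3][O:6][CH:9]=[CH2:5])=[CH2:2]`, with every bond still as drawn. The molecule is an ether. On one side of O6 sits a vinyl group, C9 joined to O6 and doubly bonded to the terminal methylene C5. On the other side sits the methylene C3, which is bonded to C7. C7 carries the trifluoromethyl group and is doubly bonded to the terminal methylene C2. The chain C5, C9, O6, C3, C7, C2 holds six atoms, with a double bond at each end and the ether link in the middle.

The product is `FC(F)(F)[C:7](=[CH2:3])[CH2:2][CH2:5][CH:9]=[O:6]`, an aldehyde. Comparison of the two drawings gives the list of changes. C5-C2 forms, joining the two terminal methylene carbons. O6-C3 breaks, and the ether link is lost. C9-O6 rises to a double bond and becomes the carbonyl group. C3-C7 rises to a double bond, so the trifluoromethyl group again sits on an alkene carbon. C5-C9 drops to a single bond, and C7-C2 drops to a single bond. One bond forms, one breaks, and four change their order within the same chain. In the transition state the reacting atoms form a ring of six atoms, and its shape is a boat.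

The drawings leave several things open. Does the rearrangement pass through any intermediate? Where on the path does the transition state lie? How long are C5-C2 and O6-C3 at given points, and how high is the energy there? How high is the barrier?

Two conventions are needed for what comes next: bond orders are Wiberg bond orders in the IAO basis and charges are IAO charges, and energies are given in electronic energy at B3LYP-D3(BJ)/def2-SVP in the gas phase, unless something else is named, and a barrier is counted from the minimum at the reactant end of the path. On the question of an intermediate, the path runs in one stage.

The two bonds to watch are the contact between the methylene ends C5 and C2 and the ether bond from O6 to C3. In the computed path, at 24% of the stretch of the path in which the bonds change the electronic energy at B3LYP-D3(BJ)/def2-SVP in the gas phase is 23.5 kcal/mol above the minimum at the reactant end of the path, with C5-C2 at 2.48 Å (bond order 0.14), O6-C3 at 1.64 Å (0.74).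

The next thing to look for is the top of the profile. According to the calculation, the transition state lies at 44% of the stretch of the path in which the bonds change, and judged by how far the bond changes have come, the transition state is central. The same two distances and bond orders are then read at the midpoint of the stretch, on the product side of the saddle point: at 50% of the stretch of the path in which the bonds change the electronic energy at B3LYP-D3(BJ)/def2-SVP in the gas phase is 28.9 kcal/mol above the minimum at the reactant end of the path, with C5-C2 at 2.24 Å (bond order 0.45), O6-C3 at 1.94 Å (0.36).

How far along does each of the two bonds reach the middle of its own change? For the bond that forms, C5-C2 is half changed at 54% of the stretch of the path in which the bonds change. For the ether bond, O6-C3 is half changed at 43% of that stretch.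

There remains the height of the climb. The path itself shows a barrier of 29.7 kcal/mol in electronic energy above the minimum at the reactant end of the path at B3LYP-D3(BJ)/def2-SVP in the gas phase. A single-point energy on the same geometries yields a barrier of 34.4 kcal/mol in electronic energy above the minimum at the reactant end of the path at ωB97M-V/def2-TZVP//B3LYP-D3(BJ)/def2-SVP in the gas phase.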